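`[H]/N=C/[C:2](=[O:3])[CH2:5][C:6]#C`

A note for later, starting from the ring of the reacting atoms at the saddle point: it has four atoms, C2, O3, C6 and C5, and the step as drawn is `[H]/N=C/[C:2](=[O:3])[CH2:5][C:6]#C>>[H]/N=C/[C:2]([O:3][C:6]#C)=[CH2:5]`. The class of this step gathers steps that start from one molecule, drawn from two public data sets and recomputed at one level, in each of which, as here, a carbon-oxygen bond forms, a carbon-carbon bond breaks, a carbon-carbon single bond becomes a double bond and a carbon-oxygen double bond becomes a single bond. In the steps of one class the same bonds change and the same ones share an atom; the members have at most 10 non-hydrogen atoms. The reactant is an open chain with one oxygen on it. C2 is a carbonyl carbon: it carries O3 by a double bond, with the imine carbon on one side and the methylene carbon C5 on the other. That imine carbon bears one hydrogen and a double bond to a nitrogen, which also bears one hydrogen. C5 bears two hydrogens and joins C2 to C6 by single bonds. C6 is the inner carbon of a terminal alkyne, triply bonded to a carbon with one hydrogen on it. O3 and C6 share no bond in the reactant. Now the changes. The O3-C6 bond forms. The C5-C6 bond breaks. C2-C5 rises to a double bond. C2-O3 drops to a single bond. New in the product: O3 is an ether oxygen between C2 and C6, the ethynyl group stands on O3, and C5 is a methylene end.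

The two barriers are taken from the minimum at the reactant end of the path; one level serves throughout, B3LYP-D3(BJ)/def2-SVP in the gas phase, for geometries and harmonic frequencies too; in this class one molecule passes through the saddle point. The zero-point energy is the vibrational energy left at absolute zero; the saddle point's share less the starting point's is added to the electronic barrier. A correction of -2.4 kcal/mol leads from this step's barrier of 97.8 kcal/mol in electronic energy to 95.4 kcal/mol with zero-point energy. 244 steps of the class are counted: their median correction is -2.4 kcal/mol, and four of five run from -3.3 kcal/mol to -1.3 kcal/mol; this step's correction lies inside that range. With only the electronic barrier of a further step in hand: take off 2.4 kcal/mol, keep 1.1 kcal/mol as margin; at least four of five counted steps lay inside. Here: 95.4 kcal/mol with the median correction, 95.4 kcal/mol by the calculation: 0.0 kcal/mol apart, inside the margin.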